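The forecaster could see the drawn structures, the list of bonds that change, and the level and medium of the calculation. It could see no energy, no length and no bond order. The reactant is `[H]/N=[N:8]/[N:1]=[C:5](/N)[CH:4]=O`. In it C5 carries an amino group and the formyl carbon C4, and it is doubly bonded to N1. N1 in turn is bonded to N8, which belongs to a diazene unit. The products are `N[C:5]#[N:1]` and `[H]/N=[N:8]/[CH:4]=O`. Setting the drawings side by side, C4-N8 forms, C5-C4 breaks and N1-N8 breaks. The four atoms C4, C5, N1 and N8 make up a ring of four at the transition state.

The forecaster reasoned that the carbonyl group on C4 would let the formyl carbon bind to N8 while remaining partly bound to C5. It thought that the lone pair on N8 could take up the incoming carbon, and that the nitrogen-nitrogen single bond should give way readily. The forecaster argued that the amino group on C5 would support the nitrile unit as it develops. Against these helps, it expected a price for the small ring and for cutting a carbon-carbon bond. The forecaster concluded that the barrier would be neither trivial nor extreme. The forecaster pictured one bond forming as another breaks in a roughly even fashion, with partial bonding expected on both sides. From that it expected stretched distances for C4-N8 and for C5-C4, and the breaking bond was expected to be the slightly shorter of the two. It expected a transition state in the middle between reactant and products.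

Now the geometry of the calculation. The saddle point shows lengths of 1.74 Å for C4-N8 and 1.77 Å for C5-C4 and 1.99 Å for N1-N8 at the transition state. A word on definitions comes next: charges are IAO charges and bond orders are Wiberg bond orders in the IAO basis, at B3LYP-D3(BJ)/def2-SVP on the data set's geometries. The calculation gives a bond order of 0.60 for C4-N8 at the transition state, a bond order of 0.56 for C5-C4 and a bond order of 0.44 for N1-N8. For the bond that becomes the nitrile, it gives a bond order of 2.02 for C5-N1. On how far each has come: C4-N8 has made 56% of its change in bond order, and C5-C4 has made 46% of its change in bond order. For the nitrogen-nitrogen bond, N1-N8 has made 69% of its change in bond order. On the two breaking bonds: at the transition state, C5-C4 is less advanced than N1-N8. Over the set, the three forming and breaking bonds have made 57% of their change in bond order on average at the transition state.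

For the energies, the level is B3LYP-D3/TZVP in the gas phase and the energies are given in electronic energy, unless something else is named; a barrier is counted from the reactant as the data set optimised it on its own. The energies are the RGD1 data set's own, at B3LYP-D3/TZVP; the set assigned the saddle point to this reaction with a trained classifier and reports no path followed from it at a DFT level; bond orders and charges are ours, at B3LYP-D3(BJ)/def2-SVP on the data set's geometries. The calculation gives a barrier of 58.7 kcal/mol in electronic energy at B3LYP-D3/TZVP in the gas phase (above the reactant as the data set optimised it on its own). For the two sides it gives a reaction energy of 13.8 kcal/mol in electronic energy at B3LYP-D3/TZVP in the gas phase (between the molecules of the two sides, each as the data set optimised it on its own). For the way back, the calculation gives a reverse barrier in electronic energy at B3LYP-D3/TZVP in the gas phase (above the separate products, each as the data set optimised it on its own) that comes to 44.9 kcal/mol.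

That leaves the verdicts, item by item. On the look of the saddle point: the blind forecast that the transition state would be central holds: the transition state is central. On the forming bond: the blind forecast of 2.00 Å for C4-N8 at the transition state was 0.26 Å too long. On the carbon-carbon bond: the forecast of 1.95 Å for C5-C4 was 0.18 Å too long. On the height of the barrier: the blind forecast of 34.0 kcal/mol for the barrier in electronic energy at B3LYP-D3/TZVP in the gas phase (above the reactant as the data set optimised it on its own) was 24.7 kcal/mol too low.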